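Nothing here is taken on trust, and the drawings come first. The first reaction is `CC(C)[C:12](=[C:1]=N)[CH2:10][CH:5]=O>>[H]/N=[C:1](/[CH:5]=O)[C:12](C(C)C)=[CH2:10]`, and the second reaction is `Nc1c[c:7]([NH2:4])[nH:2]c1>>NC1=C[C:7](=[NH:4])[NH2+:2][CH-]1`.

Of the formyl shift in the ketenimine and the hydrogen shift in the diaminopyrrole, which has the higher barrier, and does the answer stay the same from electronic energy to free energy?

Start with the first reaction and read the reactant atom by atom. A chain of three atoms runs through C12, C1 and a nitrogen, with double bonds on both sides of C1: that is a ketenimine, and the nitrogen at its end carries one hydrogen. C12 bears two other groups. One is an isopropyl group, which holds none of the changing bonds and comes through untouched. The other is the methylene carbon C10, with two hydrogens, and C10 leads on to C5, the carbon of a formyl group, which has one hydrogen and a double bond to oxygen. So the reactant holds a ketenimine and an aldehyde at the two ends of a carbon chain, with C10 as the link.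

Now the product. C5 is still a formyl carbon with the same hydrogen and the same oxygen, but its neighbour has changed: it now sits on C1. C1-C5 forms and C5-C10 breaks, so the whole formyl group has moved from C10 to C1, across C12. C10 is left with its two hydrogens and with C12 alone, and C12-C10 rises to a double bond: the methylene carbon has become the end of an alkene. C1-C12 drops to a single bond. C1 keeps its double bond to nitrogen and that nitrogen keeps its hydrogen, so the ketenimine has become an imine. At the start C1 had two neighbours; at the end it has three, the nitrogen, C5 and C12. C12 has the same three neighbours at both ends of the reaction and has merely traded the one it shares a double bond with.

Count what is there at the end that was not there at the start: a carbon-carbon double bond out to a terminal methylene, and an imine carbon flanked by a formyl group and that alkene. Count what has gone: the pair of double bonds on C1, and the methylene link between C12 and C5. Nine heavy atoms and eleven hydrogens go in, and nine heavy atoms and eleven hydrogens come out. Nothing carries a formal charge on either side. The atoms at the changing bonds, C1, C12, C10 and C5, stand in a ring of four atoms at the saddle point.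

Then the second reaction, and the same audit. The reactant is a pyrrole: a five-membered ring of N2, which bears one hydrogen, and four carbons. C7 is a ring carbon next to N2 and it bears an amino group, whose nitrogen is N4 and whose two hydrogens include H4. C7 itself has no hydrogen. A second amino group sits on a ring carbon separated from C7 by one ring carbon. The two remaining ring carbons each carry one hydrogen.

In the product the former H4 stands on N2. N2-H4 forms and N4-H4 breaks, so one hydrogen has crossed from the nitrogen outside the ring to the nitrogen inside it, over C7. N4-C7 rises to a double bond, and N4 keeps one hydrogen: the amino group at C7 has become an imine group. C7-N2 is drawn as a single ring bond at the end. N2 now carries two hydrogens and a formal plus charge, and the ring carbon on its other side, with its one hydrogen, carries a formal minus charge. One carbon-carbon double bond is left in the ring, between the carbon with the second amino group and the carbon next to C7. The second amino group keeps both its hydrogens. The ring stays a ring of five atoms. Seven heavy atoms and seven hydrogens go in and come out. What appears at the end is a pair of opposite formal charges on neighbouring ring atoms, where the reactant drew none. N2, C7, N4 and H4 stand in a ring of four atoms at the saddle point.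

Lay the two side by side. In each drawing one bond forms and one breaks, and in each something travels from one end of a three-atom unit to the other. They part on what travels: a formyl group, with its carbon, oxygen and hydrogen, in the first reaction; a single hydrogen in the second. They part on the atoms at the changing bonds as well: four carbons in the first reaction; two nitrogens, a carbon and a hydrogen in the second. They part on what the molecule is: an open chain against a ring, oxygen and nitrogen against nitrogen alone, and a product with a pair of formal charges in the second reaction alone. The drawings also show an isopropyl group in the first reaction alone and a second amino group in the second reaction alone.

Read against each other, in the second reaction a hydrogen is among the atoms whose bonds form or break, in the first reaction none is; both start from one molecule and end as one; the two are paired because their electronic barriers lie within 5.0 kcal/mol, their heavy atoms within three, they share no molecule and are not of one class.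

The level is ωB97M-V/def2-TZVP on geometries from B3LYP-D3(BJ)/def2-SVP in the gas phase throughout; each barrier is counted from the minimum at the reactant end of the path. Temperature 298.15 K; zero-point and thermal terms from a frequency calculation at B3LYP-D3(BJ)/def2-SVP.

From electronic energy to free energy, the first reaction's barrier in kcal/mol reads 68.8 (electronic energy), 67.2 (zero-point energy added), 66.7 (enthalpy), 68.7 (free energy, harmonic, 1 atm), 68.1 (free energy, low modes after Grimme, 1 M).

From electronic energy to free energy, the second reaction's barrier in kcal/mol reads 70.0 (electronic energy), 66.4 (zero-point energy added), 66.0 (enthalpy), 66.9 (free energy, harmonic, 1 atm), 66.9 (free energy, low modes after Grimme, 1 M).

A move of the standard state from 1 atm to 1 M changes neither free-energy barrier: one species goes in and one saddle point comes out in each reaction. The low modes' treatment after Grimme moves the first reaction's barrier by -0.6 and the second's by 0.0 kcal/mol in the last step, apart from the standard state.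

In electronic energy the second reaction's barrier is the higher by 1.2 kcal/mol; in free energy (low modes after Grimme, 1 M) the first reaction's is, by 1.2 kcal/mol: the order has turned round. Step by step, the first reaction's barrier less the second's changes by +2.0 with zero-point energy, by -0.1 on the way to enthalpy, by +1.1 on the way to free energy and by -0.6 kcal/mol in the last step: together +2.4 kcal/mol, from -1.2 kcal/mol in electronic energy to +1.2 kcal/mol in free energy (low modes after Grimme, 1 M); a plus raises the first reaction's barrier against the second's. Of the four steps zero-point energy moves the gap most; in 74 of every 100 pairs of this kind (a hydrogen at the changing bonds in one reaction alone; both from one molecule to one) drawn as this one is, computed alike, in which one step leads at all, the same step leads; what zero-point energy gives, the last step takes back in part. Zero-point energy shifts the second reaction's barrier by -3.6 and the first reaction's by -1.6 kcal/mol; 2.0 kcal/mol lies between the two steps, and the lower one is the second reaction's.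

N4-H4 sits on the amino group at C7, the group next to the ring nitrogen N2 in the second reaction as drawn.

Above 2,500 cm-1 the first reaction has eleven modes in the reactant and eleven at the saddle point, the second seven and six; in both the first count equals the number of bonds to hydrogen atoms; N4-H4, the one bond to hydrogen that breaks in the second reaction, stands beside one such mode that is missing at its saddle point; the first reaction has no bond to hydrogen that breaks and keeps every such mode.

On the drawings the bonds to hydrogen stand on carbon and on nitrogen in both reactions, and beside them sits everything else: of the two zero-point steps the modes above 2,500 cm-1 give +0.7 in the first reaction and -5.2 kcal/mol in the second, 5.9 kcal/mol apart, the lower in the second reaction; all other modes together give -2.3 in the first and +1.6 kcal/mol in the second.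

In the pair at hand H4 of the second reaction is the one hydrogen at a changing bond, and as in 79 of 100 pairs of this kind, the reaction with a hydrogen among the atoms whose bonds form or break has the lower zero-point step; this share is counted over all pairs of the kind, and asks only which zero-point step is the lower.

The modes above 2,500 cm-1 are the stretches of the bonds to hydrogen; in the second reaction the hydrogen whose bond breaks has no such stretch at the saddle point, and that stretch's zero-point energy comes off the barrier; the modes above 2,500 cm-1 put 5.9 kcal/mol between the two zero-point steps, and all other modes together take back 3.9 kcal/mol of it.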